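Notes to self: the groups at the reacting atoms, read straight off the drawing: `[CH:2]#[N+:6][CH2-:9].COC(=O)OC[C:8]#[CH:3]>>COC(=O)OC[C:8]1=[CH:3][CH2:9][N:6]=[CH:2]1`. As drawn, from left to right, this step is a 1,3-dipolar cycloaddition of a nitrile ylide to an alkyne. The ylide is a tiny molecule: C2 carries one hydrogen and a triple bond to N6, N6 carries the formal plus charge, and C9 is a methylene end with the formal minus charge. The alkyne is a methyl carbonate whose ester oxygen links through a methylene group to C8. C8 carries that methylene group and no hydrogen, while C3, the alkyne's terminal carbon, carries one hydrogen. On the right stands a single neutral molecule, and it contains a five-membered ring with one nitrogen in it. New on the product side are C2-C8 and C9-C3, so each ylide end is joined to an alkyne carbon: C2 to the substituted carbon C8, C9 to the hydrogen-bearing C3. No bond is gone outright. C8-C3, drawn triple in the alkyne, stands as a double bond in the product. The carbon-nitrogen bond at C2, drawn triple in the ylide, is a double bond to N6 in the ring. C9 is now a ring methylene between N6 and C3, and the formal charges on N6 and C9 are gone. All energies are electronic energies in the gas phase; by reaction energy is meant the difference between the separate, relaxed molecules of the two sides; the geometries come from B3LYP-D3(BJ)/def2-SVP and stay the same at both levels. For this step the calculation gives a reaction energy of -89.7 kcal/mol at B3LYP/def2-SVP and of -95.3 kcal/mol at B3LYP-D3(BJ)/def2-SVP: the reaction energy shifts by -5.6 kcal/mol. For this class (296 counted steps), the shift has its median at -7.3 kcal/mol; -9.4 kcal/mol to -5.8 kcal/mol holds eight of ten; this step, one of those counted, lies over that span. Given a further step of the class, take 7.3 kcal/mol off its reaction energy at B3LYP/def2-SVP to estimate the one at B3LYP-D3(BJ)/def2-SVP, usually to within 2.1 kcal/mol, as far as that span reaches from the median; that margin is on the change of level alone. On this step: -89.7 kcal/mol less 7.3 kcal/mol gives -97.0 kcal/mol; the calculation at B3LYP-D3(BJ)/def2-SVP has -95.3 kcal/mol; the difference, 1.7 kcal/mol, is inside the margin; a step beyond the span's end nearer the median can still lie inside the margin, which is the span's longer side.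

How often such an estimate holds was counted on some computed cases of the class; for further cases it may hold less often.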